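Question: for the ring opening `C1[C@@H]2C[C@:9]2([OH:7])[CH2:2]1>>C([C@@H]1C[C:9]1=[O:7])[CH3:2]`, how high is the barrier, how long are the two bonds to the migrating hydrogen at the saddle point, and where on the path does the saddle point lie?

The forecaster could see the two drawn structures, the changing bonds, the method and the medium. It could see no energy, no optimised geometry and no bond order. The reactant `[OH:7][C@@:9]12[CH2:2]C[C@@H]1C2` is a bicyclic alcohol in which a four-membered and a three-membered ring share an edge. C9 is one of the two shared atoms and carries the hydroxyl group. The product `[CH3:2]C[C@@H]1C[C:9]1=[O:7]` keeps the three-membered ring, now with a carbonyl group at C9, and bears an ethyl side chain. To get from one to the other, O7-H7 breaks, C9-C2 breaks and C2-H7 forms, while O7-C9 rises to a double bond. C2 is bonded directly to C9, so O7, H7, C2 and C9 make up a ring of four atoms at the transition state.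

The forecaster reasoned that a hydrogen shift through four centres is cramped and would normally cost a great deal of energy. It argued that the hydrogen would have to bridge oxygen and carbon at an acute angle. The forecaster thought that two features should bring the cost down from that of an ordinary alcohol. One was that C9-C2 belongs to the fused small-ring framework and should already be weakened in the reactant. The other was that giving up the bicyclic framework should pay back some energy overall, which the forecaster thought would move the saddle point toward the middle of the path. It therefore expected a barrier above that of a usual pericyclic step yet below that of a four-centre shift in a plain alcohol. The hydrogen was expected to sit roughly midway between its two partners, with the bond to oxygen stretched and the bond to carbon expected to be still long.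

Now the geometry. In the reactant minimum the optimised structure has O7-H7 measuring 0.97 Å at the reactant end of the path, and at the saddle point it has O7-H7 measuring 1.35 Å at the transition state. For this bond, the forecast of 1.24 Å for O7-H7 came out 0.11 Å too short, which counts as a hit. The new bond to carbon appears as C2-H7 measuring 1.46 Å, on the way to C2-H7 measuring 1.10 Å at the product end of the path. The blind forecast of 1.48 Å for C2-H7 at the transition state came out 0.02 Å too long, which counts as a hit. The ring bond goes from C9-C2 measuring 1.53 Å at the reactant end of the path to C9-C2 measuring 1.88 Å at the transition state.

Next, the energy, with the convention stated once: unless something else is named, an energy here is an electronic energy at ωB97M-V/def2-TZVP on geometries from B3LYP-D3(BJ)/def2-SVP in the gas phase, and a barrier is counted from the minimum at the reactant end of the path. The calculation finds an 81.1 kcal/mol barrier in electronic energy above the minimum at the reactant end of the path at ωB97M-V/def2-TZVP//B3LYP-D3(BJ)/def2-SVP in the gas phase. On the height of the climb, the blind forecast of 50.0 kcal/mol for the barrier in electronic energy above the minimum at the reactant end of the path at ωB97M-V/def2-TZVP//B3LYP-D3(BJ)/def2-SVP in the gas phase came out 31.1 kcal/mol too low. The two ends of the path are linked by a reaction energy in electronic energy between the minima at the two ends of the path at ωB97M-V/def2-TZVP//B3LYP-D3(BJ)/def2-SVP in the gas phase that comes to -3.2 kcal/mol.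

What remains is the place of the saddle point on the path, which is read from bond orders; by bond order is meant the Wiberg bond order in the IAO basis, by charge the IAO charge, at B3LYP-D3(BJ)/def2-SVP. Bond by bond, O7-H7 stands at 72% of its change in bond order at the transition state, C9-C2 stands at 51% of its change in bond order, and C2-H7 stands at 25% of its change in bond order. Over the whole set, the three forming and breaking bonds have made 49% of their change in bond order on average. Concerning the position, the blind forecast that the transition state would be central holds: the transition state is central.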